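How high is the barrier when the silyl group moves in `CCC(=O)[C:4]1=[CH:8][CH:9]=[CH:7][C@@H:3]1[SiH3:2]>>CCC(=O)[C:4]1=[CH:3][C@@H:7]([SiH3:2])[CH:9]=[CH:8]1`, and what does its transition state look like?

Seeing these structures, the forecaster thought of silicon as a good migrating group. It reasoned that the large and diffuse valence orbitals of silicon could bridge two carbons at once.

Before we follow that thought further, read the drawing with me, and take your time; every later number belongs to one of its bonds. The ring has five carbons. In the reactant, C3 is saturated and carries the silyl group. Its neighbours in the ring are C4 and C7, so the two carbons that exchange the silicon are joined to each other. C4 carries the propanoyl group, which stays there on both sides of the arrow, and C9 and C8 carry only hydrogen. The double bonds of the reactant as drawn are C8-C4 and C7-C9. On the right of the arrow the silyl group stands on C7. Si2-C7 forms and Si2-C3 breaks. C3-C4 rises to a double bond, C9-C8 rises to a double bond, C8-C4 drops to a single bond and C7-C9 drops to a single bond.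

The step drawn here, read from left to right, is a [1,5]-sigmatropic shift of a silyl group around a cyclopentadiene ring.

Now back to the forecaster. It pictured a bridged transition state with silicon between C3 and C7. In the forecaster's view both bonds to silicon would be long and partly made. The forecaster reasoned that the ring carbons would carry some negative charge. It expected the propanoyl group on C4 to welcome that charge and to lower the barrier somewhat. It assumed that the carbonyl of that group would stay conjugated with the ring. The forecaster guessed a definite figure for the barrier and a definite length for each bond to silicon. It expected the forming bond to be a little longer than the breaking bond. It judged that the transition state would be central since both distances would lie away from a full bond and from separation.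

Let us leave the forecast now and go through the calculation one item at a time. You asked two things, and the shape of the transition state comes before the height.

The calculation locates a saddle point with a single imaginary frequency of 335i cm-1. The path has a single stage.

Take the bond that breaks. The silicon starts out with Si2-C3 measuring 1.93 Å at the reactant end of the path. Next comes Si2-C3 measuring 2.18 Å at the transition state. The forecast of 2.31 Å for Si2-C3 came out 0.13 Å too long, which counts as a hit.

Now the bond that forms, read from the far side of the step. There we meet Si2-C7 measuring 1.93 Å at the product end of the path. Beside it stands Si2-C7 measuring 2.15 Å at the transition state. On this distance, the forecast of 2.43 Å for Si2-C7 came out 0.28 Å too long. Si2-C7 at the transition state, 2.15 Å, and Si2-C3, 2.18 Å, are about the same.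

Lengths are one measure of a bond. Bond orders and charges are two further ones. The bond orders are of Wiberg's kind, in the IAO basis and the charges are IAO charges, at B3LYP-D3(BJ)/def2-SVP.

For the two bonds to silicon the calculation has Si2-C7 with a bond order of 0.44 at the transition state and Si2-C3 with a bond order of 0.40. Around the ring stand C3-C4 with a bond order of 1.30 and C9-C8 with a bond order of 1.49. Beside them stand C7-C9 with a bond order of 1.30 and C8-C4 with a bond order of 1.36.

Charges are best read atom by atom, from one end of the path to the saddle point. Start with a charge of 0.65 e on Si2 at the reactant end of the path, next to a charge of -0.35 e on C3 and a charge of -0.13 e on C7. Then come a charge of 0.69 e on Si2 at the transition state, a charge of -0.21 e on C3 and a charge of -0.23 e on C7.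

How far have the two bonds to silicon come? Si2-C7 has made 53% of its change in bond order, and Si2-C3 has made 52% of its change in bond order. The two forming and breaking bonds have made 53% of their change in bond order on average, and the calculation adds a synchronicity of 1.00 at the transition state. In the motion across the saddle, Si2-C7 makes up 50% of the stretching of the two forming and breaking bonds in the imaginary mode, and Si2-C3 makes up 50% of the stretching of the two forming and breaking bonds in the imaginary mode. As for the place of the saddle point on the path, the blind forecast that the transition state would be central holds: the saddle point is central.

That leaves the height, the first thing you asked about. Barriers are counted from the reactant at its lowest located minimum; unless something else is named they are given in electronic energy, in the gas phase, at ωB97M-V/def2-TZVP//B3LYP-D3(BJ)/def2-SVP.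

For the overall step the calculation has a reaction energy in electronic energy between the separate, relaxed molecules of the two sides at ωB97M-V/def2-TZVP//B3LYP-D3(BJ)/def2-SVP in the gas phase that comes to 2.5 kcal/mol. The climb to the saddle point comes out as a barrier of 13.8 kcal/mol in electronic energy above the reactant at its lowest located minimum at ωB97M-V/def2-TZVP//B3LYP-D3(BJ)/def2-SVP in the gas phase. The blind forecast of 15.0 kcal/mol for the barrier in electronic energy above the reactant at its lowest located minimum at ωB97M-V/def2-TZVP//B3LYP-D3(BJ)/def2-SVP in the gas phase came out 1.2 kcal/mol too high, which counts as a hit.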